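A trimethylsilyl group sits on one ring carbon and a trifluoroacetyl group sits on the carbon right beside it: `C[Si:3](C)(C)[C@H:1]1[CH:5]=[CH:9][CH:6]=[C:7]1C(=O)C(F)(F)F>>C[Si:3](C)(C)[C@@:7]1(C(=O)C(F)(F)F)[CH:1]=[CH:5][CH:9]=[CH:6]1`. The step drawn here, read from left to right, is a [1,5]-sigmatropic shift of a silyl group around a cyclopentadiene ring.

Take the reactant atom by atom. It is a ring of five carbons with two drawn double bonds, C9-C5 and C7-C6. The one ring carbon with four single bonds is C1, and it carries a hydrogen and the silicon Si3. That silicon also bears three methyl groups. C7, the ring neighbour of C1, carries no hydrogen. Its substituent is the carbonyl carbon of the trifluoroacetyl group, and that carbonyl carbon in turn bears the trifluoromethyl group. C5, C9 and C6 each carry one hydrogen.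

Now the changes. The silicon leaves C1 and lands on C7, the neighbouring ring carbon. Si3-C1 breaks and Si3-C7 forms in the same step. The ring bonds change with it. C7-C6 drops to a single bond, and C9-C5 drops to a single bond. C1-C5 rises to a double bond, and C6-C9 rises to a double bond. That makes one bond formed, one broken and four ring bonds changing order. The hydrogen on C1 stays on C1, and the silicon keeps its three methyl groups. The carbonyl group and the trifluoromethyl group are drawn the same on both sides.

What is new in the product is C7: it is now the ring carbon with four single bonds, and it bears the trimethylsilyl group and the trifluoroacetyl group at once. The new double bonds are C1-C5 and C6-C9.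

Gas phase, electronic energies, barriers from the reactant at its lowest located minimum; the geometries come from B3LYP-D3(BJ)/def2-SVP. This step's barrier reads 16.3 kcal/mol at B3LYP-D3(BJ)/def2-SVP and 16.9 kcal/mol at B3LYP-D3(BJ)/def2-TZVP, a move by +0.6 kcal/mol. In its class, 212 steps computed alike, the same change comes to -0.1 kcal/mol in the median and to between -0.5 kcal/mol and +0.3 kcal/mol in eight of ten: this step lies over the upper end of that span. A small median move, -0.1 kcal/mol: on a next step of this class computed alike allow for 0.4 kcal/mol around the barrier at B3LYP-D3(BJ)/def2-SVP with the median added: so near the sum came to the barrier at B3LYP-D3(BJ)/def2-TZVP in eight of ten or more of these steps. This step's own sum, 16.2 kcal/mol, misses its barrier at B3LYP-D3(BJ)/def2-TZVP by 0.7 kcal/mol: more than the allowance.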